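`C[C:8]1=[N:5][C:9](=O)[NH:6]C1`

Methyl group on C8, carbonyl oxygen on C9, hydrogen on N6, a bare N5: that much is plain from the drawing of the step, `C[C:8]1=[N:5][C:9](=O)[NH:6]C1>>C[C:8]1([N:5]=[C:9]=O)C[NH:6]1`. This step is classed by the bonds that change in it: a carbon-nitrogen bond forms, a carbon-nitrogen bond breaks, a carbon-nitrogen single bond becomes a double bond and a carbon-nitrogen double bond becomes a single bond; the other members are steps that start from one molecule, taken from a public data set and computed anew, that share this pattern. For the class it counts which bonds change and which of them share an atom, nothing else in the molecule; no member has more than 10 non-hydrogen atoms. The reactant is a neutral five-membered ring made of C8, N5, C9, N6 and one methylene carbon. That methylene carbon joins N6 to C8 and is the one ring atom outside the reacting set. C8 is the imine carbon, double-bonded to N5, and C9 is a carbonyl carbon flanked by both ring nitrogens. N6 and C8 share no bond in the reactant. One molecule goes in and one molecule comes out. N6-C8 forms and N6-C9 breaks, so N6 passes from C9 to C8. C8-N5 drops to a single bond, and C9-N5 rises to a double bond. At the saddle point, N6, C8, N5 and C9 form a ring of four atoms. New in the product is a three-membered aziridine ring of C8, N6 and the methylene carbon. C8 now bears N5 of an isocyanate group as its substituent next to the methyl group, and C9 is the central carbon of that group, double-bonded to both N5 and oxygen. On geometries from B3LYP-D3(BJ)/def2-SVP throughout: electronic energies in the gas phase, with barriers from the minimum at the reactant end of the path. 69.0 kcal/mol at B3LYP-D3(BJ)/def2-SVP, 67.3 kcal/mol at ωB97M-V/def2-TZVP: this step's barrier moves by -1.7 kcal/mol between the two. That move has a median of -1.3 kcal/mol in its class (116 steps computed alike) and runs from -3.4 kcal/mol to +0.4 kcal/mol in eight of ten: this step lies inside that span. Here the allowance outweighs the class's median move, -1.3 kcal/mol; for a next step computed alike expect the barrier at ωB97M-V/def2-TZVP within 2.1 kcal/mol of its barrier at B3LYP-D3(BJ)/def2-SVP plus the class's median: it held in eight of ten or more of these steps. Taken as it is, this step's barrier at B3LYP-D3(BJ)/def2-SVP misses the one at ωB97M-V/def2-TZVP by 1.7 kcal/mol; the sum with the median, 67.7 kcal/mol, is 0.4 kcal/mol off, within the allowance. This step is itself among the 116 steps counted.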